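At the reactant end of the path, before any bond has started to change, all the atoms still belong to one molecule, and the step as drawn runs `c1ccc([C:3]2=[CH:8][C:6](=[O:4])[C:1](=[O:9])[N:2]2c2ccncc2)cc1>>c1ccc(/[C:3]([CH:8]=[C:6]=[O:4])=[N:2]\c2ccncc2)cc1.[C-:1]#[O+:9]`.

As drawn, from left to right, this step is a loss of carbon monoxide from a pyrrole-2,3-dione to an imidoylketene.

What is the starting molecule? It is a five-membered ring of four carbons and one nitrogen, and the ring reads N2, C3, C8, C6, C1 and back to N2. C1 and C6 are neighbouring ring carbons, and each carries a carbonyl oxygen: O9 sits on C1 and O4 on C6. C1 is also bonded to the ring nitrogen, so it is the amide carbonyl carbon of the ring, while C6 is a ketone carbon. C3 and C8 share the one carbon-carbon double bond of the ring.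

Which bonds break? Two of them: N2-C1 and C1-C6. These are the two ring bonds at C1, so that atom leaves the ring and takes O9 with it. The small fragment that departs is `[C-:1]#[O+:9]`, drawn with a triple bond between C1 and O9, a negative formal charge on C1 and a positive one on O9.

What becomes of the atoms left behind? The ring is now an open chain, `[O:4]=[C:6]=[CH:8]/[C:3](=[N:2]/c1ccncc1)c1ccccc1`, and no atom in it has found a new partner. N2-C3 rises to a double bond, which gives the imine part of the product. C8-C3 drops to a single bond. C6-C8 rises to a double bond. The ketene unit of the product is the chain of C8, C6 and O4, with O4 still drawn doubly bonded to C6.

Which groups sit on the reacting atoms? C3 bears a phenyl group. N2 bears a pyridyl group, joined through the ring carbon opposite the pyridine nitrogen. C8 bears the one hydrogen of the five-membered ring. C6 and C1 carry only their oxygens beyond their ring neighbours. The phenyl group, the pyridyl group and the hydrogen all stay where they are in the product.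

At B3LYP-D3(BJ)/def2-SVP in the gas phase: electronic energies, counted from the minimum at the reactant end of the path; a bond's progress is the share made of its change in Wiberg bond order between the path's two ends. The step has a barrier of 40.1 kcal/mol and a reaction energy of +31.9 kcal/mol. The saddle point in numbers: N2-C1 2.12 Å (bond order 0.28) and C1-C6 2.22 Å (bond order 0.27).

72%: so far, on the mean, the two breaking bonds have come at the saddle point; over 193 steps of the class, computed alike, the median is 74%, and the middle eight tenths run from 72% to 77%: this step lies at the lower edge of that span, within a point of its end. Of these steps the half with a reaction energy of +37.8 kcal/mol or under has its saddle points at a median of 73%, the other half at 75%: in this class the bonds have come less far at the saddle points of the less uphill steps; this step is of the less uphill half. From class to class: of the 159 classes computed alike, the third whose median reaction energies are the most downhill (-108.0 kcal/mol to -34.6 kcal/mol) has its classes' saddle points at a median of 26%, the middle third 39%, the third at the uphill end (-9.5 kcal/mol to +38.3 kcal/mol) 51%; this step's class, at +37.8 kcal/mol, is of the last third; for related steps textbooks know this direction, the more downhill the earlier the saddle point, as the Hammond postulate. A next step of this step's class has 3 points to allow for around the class's median: eight of ten or more of its steps keep within that; less far the less uphill that next step is. With the geometries unchanged, a better level, ωB97M-V/def2-TZVP, gives this step a reaction energy of +23.4 kcal/mol. At ωB97M-V/def2-TZVP the median reaction energy for this step's class would be about +29 kcal/mol in place of +37.8 kcal/mol.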